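Bonds to make in `[CH:4]#[N+:5][CH2-:3].CC[C:7](C(F)F)=[O:2]>>CC[C@:7]1(C(F)F)[CH:4]=[N:5][CH2:3][O:2]1`: C4-C7 and C3-O2. Bonds to break outright: none.

The step drawn here, read from left to right, is a 1,3-dipolar cycloaddition of a nitrile ylide to a carbonyl group.

The left side has two molecules. The ylide is a chain of three heavy atoms, with C4 at one end, C3 at the other and N5 between them. C4 bears one hydrogen and C3 bears two; the formal plus charge is on N5 and the formal minus charge on C3. The other molecule is a ketone: C7 is its carbonyl carbon and O2 its oxygen, and C7 carries an ethyl group and a difluoromethyl group. C4-C7 is a new carbon-carbon bond, from the terminal carbon of the ylide to the carbonyl carbon. C3-O2 is a new carbon-oxygen bond, from the methylene end of the ylide to the carbonyl oxygen. C7-O2 drops to a single bond. The triple bond at C4 is drawn as a double bond on the right, and both formal charges are gone there. The right side is one neutral molecule, a five-membered ring holding one oxygen and one nitrogen, with its one double bond between carbon and nitrogen. C7 is a stereocentre on the right, with the ethyl group, the difluoromethyl group, O2 and C4 on it, and the drawing gives one configuration there.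

Both reaction energies are differences between the separate, relaxed molecules of the two sides, product side less reactant side; the geometries, the harmonic frequencies and the energies all come from one level, B3LYP-D3(BJ)/def2-SVP in the gas phase; throughout this class two molecules become one; free energies are for ideal gases at 298.15 K, each species at 1 atm. This step's reaction energy is -56.2 kcal/mol in electronic energy and -36.5 kcal/mol in free energy: a correction of +19.7 kcal/mol. Two molecules end as one, so free motion has turned into vibration: the entropy term alone comes to +15.2 kcal/mol; the rest of the correction, +4.5 kcal/mol, is zero-point energy and thermal enthalpy. Across all classes, over 22,021 computed steps in which two molecules become one (none larger than 28 non-hydrogen atoms), the corrections centre on a median of +18.1 kcal/mol, with four in five between +16.1 kcal/mol and +19.7 kcal/mol; a step of an unknown class can go by this: add 18.1 kcal/mol to its electronic reaction energy, give or take 2.0 kcal/mol. That margin comes from the classes counted, most of them cycloadditions, and does not hold for every class: many steps that join two molecules add only about 15 kcal/mol. Set apart as this class, 51 counted steps show a median correction of +19.9 kcal/mol, with +18.4 kcal/mol to +20.6 kcal/mol for four in five; this step lies inside that range. Knowing the class sharpens the estimate: add 19.9 kcal/mol to the electronic reaction energy of a further step to reach the one in free energy, margin 1.5 kcal/mol, as far as that range reaches from the median; it is the correction's spread that the margin measures: how accurate the reaction energy is at this level is another matter. On this step the coarser rule gives -38.1 kcal/mol against -36.5 kcal/mol computed: 1.6 kcal/mol apart, inside the coarser rule's margin of 2.0 kcal/mol. The class's rule yields -56.2 kcal/mol plus 19.9 kcal/mol, that is -36.3 kcal/mol, and leaves 0.2 kcal/mol to the computed -36.5 kcal/mol: inside the class's margin of 1.5 kcal/mol; here the class's rule comes nearer.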